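Let us draw the step on the board and see what sits where. `C1COC(/[CH:9]=[S+:5]/[O-:1])O1.FC(F)(F)[C:6]#[CH:2]>>FC(F)(F)[C:6]1=[CH:2][O:1][S:5][C@H:9]1C1OCCO1` In the left-hand molecule, C9 carries one hydrogen and a ring of two oxygens and three carbons, attached through the ring carbon that stands between the two oxygens. C9 is double-bonded to S5, and S5 carries O1, with the formal plus charge on S5 and the formal minus charge on O1. In the alkyne, C6 carries the trifluoromethyl group and C2 carries a hydrogen. On the right, C9, S5, O1, C2 and C6 make up a five-membered ring. C9-C6 and O1-C2 are the new bonds, C9-S5 drops to a single bond, and C6-C2 is drawn triple on the left and double on the right.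

As drawn, from left to right, this step is a 1,3-dipolar cycloaddition of a sulfine (a thiocarbonyl oxide) to an alkyne.

At the saddle point the reacting atoms form a ring of five atoms. That saddle point and the minima on both sides are optimised at B3LYP-D3(BJ)/def2-SVP, and every other level on our board is a single point on those structures. How high is the saddle point? How much energy separates the two sides of the arrow? And how far do those two numbers differ from level to level?

Barriers are counted from the separated molecules; unless something else is named they are given in electronic energy, in the gas phase, at B3LYP-D3(BJ)/def2-SVP. The calculation opens with a barrier of 6.0 kcal/mol in electronic energy above the separated molecules at B3LYP-D3(BJ)/def2-SVP in the gas phase. Across the arrow we write down a reaction energy in electronic energy between the separate, relaxed molecules of the two sides at B3LYP-D3(BJ)/def2-SVP in the gas phase that comes to -78.1 kcal/mol.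

Now the single points, name by name, and under each name one basis set after another. The first entry is a barrier of 9.2 kcal/mol in electronic energy above the separated molecules at M06-2X/6-31G(d)//B3LYP-D3(BJ)/def2-SVP in the gas phase. Beside it stands a reaction energy in electronic energy between the separate, relaxed molecules of the two sides at M06-2X/6-31G(d)//B3LYP-D3(BJ)/def2-SVP in the gas phase that comes to -81.1 kcal/mol. Set against B3LYP-D3(BJ)/def2-SVP, M06-2X/6-31G(d)//B3LYP-D3(BJ)/def2-SVP raises the barrier, counted from the separated molecules, by 3.2 kcal/mol, both in electronic energy in the gas phase.

We move to the next basis set under that name and find a barrier of 11.5 kcal/mol in electronic energy above the separated molecules at M06-2X/6-311+G(d,p)//B3LYP-D3(BJ)/def2-SVP in the gas phase. For the two sides of the arrow we note a reaction energy in electronic energy between the separate, relaxed molecules of the two sides at M06-2X/6-311+G(d,p)//B3LYP-D3(BJ)/def2-SVP in the gas phase that comes to -75.0 kcal/mol. Set against B3LYP-D3(BJ)/def2-SVP, M06-2X/6-311+G(d,p)//B3LYP-D3(BJ)/def2-SVP raises the barrier, counted from the separated molecules, by 5.4 kcal/mol, both in electronic energy in the gas phase.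

The third entry under that name is a barrier of 17.3 kcal/mol in electronic energy above the separated molecules at M06-2X/def2-TZVP//B3LYP-D3(BJ)/def2-SVP in the gas phase. Its partner across the arrow is a reaction energy in electronic energy between the separate, relaxed molecules of the two sides at M06-2X/def2-TZVP//B3LYP-D3(BJ)/def2-SVP in the gas phase that comes to -64.2 kcal/mol. Set against B3LYP-D3(BJ)/def2-SVP, M06-2X/def2-TZVP//B3LYP-D3(BJ)/def2-SVP raises the barrier, counted from the separated molecules, by 11.3 kcal/mol, both in electronic energy in the gas phase.

What do we write under the remaining name, again one basis set and then the other? The calculation has a barrier of 5.7 kcal/mol in electronic energy above the separated molecules at PBE0-D3(BJ)/def2-SVP//B3LYP-D3(BJ)/def2-SVP in the gas phase. With it goes a reaction energy in electronic energy between the separate, relaxed molecules of the two sides at PBE0-D3(BJ)/def2-SVP//B3LYP-D3(BJ)/def2-SVP in the gas phase that comes to -85.4 kcal/mol. Set against B3LYP-D3(BJ)/def2-SVP, PBE0-D3(BJ)/def2-SVP//B3LYP-D3(BJ)/def2-SVP moves the barrier, counted from the separated molecules, by 0.3 kcal/mol, which counts as about the same, both in electronic energy in the gas phase.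

The last entry on the board is a barrier of 14.0 kcal/mol in electronic energy above the separated molecules at PBE0-D3(BJ)/def2-TZVP//B3LYP-D3(BJ)/def2-SVP in the gas phase. Across the arrow we add a reaction energy in electronic energy between the separate, relaxed molecules of the two sides at PBE0-D3(BJ)/def2-TZVP//B3LYP-D3(BJ)/def2-SVP in the gas phase that comes to -66.1 kcal/mol. Set against B3LYP-D3(BJ)/def2-SVP, PBE0-D3(BJ)/def2-TZVP//B3LYP-D3(BJ)/def2-SVP raises the barrier, counted from the separated molecules, by 7.9 kcal/mol, both in electronic energy in the gas phase.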